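Put yourself in the forecaster's seat. It could see the structures, the two bonds that change and the question asked. It could see no energy, no length and no charge of the calculation. You get the same view now, with the reaction as drawn: `Cc1ccc(OC[C@@H]2[C@H](C[C@@H](O2)n2nnc(c2)Cn2c3c([c:9]([Cl:3])ncn3)cc2)Oc2ccc(C)cc2)cc1.C[S-:4]>>C1[C@H](Oc2ccc(C)cc2)[C@H](O[C@H]1n1nnc(Cn2c3ncn[c:9](c3cc2)[S:4]C)c1)COc1ccc(C)cc1.[Cl-:3]`.

What happens here is an attack by an anionic nucleophile at a halogen-bearing aromatic carbon.

What can you read off the drawing? C9 is the ring carbon that bears Cl3, with a ring nitrogen as its neighbour. S4 is the sulfur of the methanethiolate, and it carries the formal negative charge. C9-S4 forms and C9-Cl3 breaks.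

So what did the forecaster make of that? It reasoned that the ring nitrogens could carry the negative charge arriving at C9. It thought that the fused pyrrole ring would feed electron density into the pyrimidine ring and make it less electrophilic. The forecaster judged the thiolate a moderate nucleophile with its charge available in the gas phase. It thought chloride a good leaving group. The forecaster pictured the anion giving up some stabilization on moving in to C9. It expected C9-S4 to be long at the saddle point and C9-Cl3 to be moderately stretched. The forecaster inferred a barrier from these points and a length for each of the two bonds.

Now you can turn to the calculation. Energies and structures were produced by a neural network potential named OrbMol v2. Barriers start from the two partners' complex, as gas-phase electronic energy.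

What is the barrier? For the height, the computation yields a 14.4 kcal/mol barrier. The blind forecast of 12.0 kcal/mol for the barrier lay 2.4 kcal/mol too low. The barrier starts from a single arrangement and conformer of the partners, and a lower one is not ruled out.

And the energy of the step as a whole? Here you have a reaction energy that comes to -37.9 kcal/mol from the first minimum to the last, the products lying together as one complex.

What do the two bonds look like? Bond orders (Wiberg) and charges were taken from GFN2-xTB.

Take the bond to sulfur. Its final value is C9-S4 measuring 1.76 Å at the product end of the path. Beside that, the calculation returns a C9-S4 bond order of 0.28 in the transition state and C9-S4 measuring 2.65 Å at the saddle point. The guess of 2.22 Å for C9-S4 lay 0.43 Å too short.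

Now take the bond to chlorine. Your reference here is C9-Cl3 measuring 1.74 Å at the path's reactant end. Next to it the computed structure has a C9-Cl3 bond order of 0.93 in the transition structure and C9-Cl3 measuring 1.76 Å in the transition structure. The guess of 2.02 Å for C9-Cl3 proved 0.26 Å too long. The potential mimics ωB97M-V in def2-TZVPD. A fit to DFT on steps of this kind lowered the energy of the saddle point by three tenths of a kcal/mol.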